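A: Which bonds are new and which are gone in this step, and what is each molecule on its two sides?

B: The groups on the reacting atoms can be read off the drawing: `COc1ccc(C[CH2:4][C:5](=O)[CH:3]=[N+:8]=[N-:6])cc1>>COc1ccc(C[CH2:4][CH:3]=[C:5]=O)cc1.[N:8]#[N:6]`. The step drawn here, read from left to right, is a Wolff rearrangement.

The left side is one molecule. A benzene ring bears a methoxy group and, para to it, an unlabelled methylene group that leads on to C4. C4 is itself a methylene carbon, and it is bonded to the carbonyl carbon C5. On its other side, C5 is bonded to C3. C3 holds one hydrogen and the diazo group, with the positively charged N8 bonded to C3 and the negatively charged N6 at the end.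

The right side has two molecules. One is a ketene, in which C5 has two double bonds, one to its oxygen and one to C3. The other is the nitrogen molecule, made of N8 and N6, with a triple bond drawn between them.

Across the step, C4-C3 forms as a new bond. C4-C5 breaks, so C4 passes from C5 to C3. C3-N8 breaks, which sets the nitrogen molecule free. C5-C3 rises to a double bond. On the product side, C3 carries C4 where the reactant has the diazo group, and C5 has no carbon partner other than C3.

A reaction energy is the difference between the separate, relaxed molecules of the two sides; both levels are run on one set of geometries, from B3LYP-D3(BJ)/def2-SVP; all energies are electronic energies in the gas phase. From B3LYP-D3(BJ)/def2-SVP to B3LYP-D3(BJ)/def2-TZVP this step's reaction energy goes from -20.9 kcal/mol to -26.6 kcal/mol; the shift is -5.7 kcal/mol. In this class, with 110 steps counted, the shift has a median of -5.9 kcal/mol, eight of ten from -6.4 kcal/mol to -5.3 kcal/mol; this step is among those counted and lies inside that span. With a further step of this class in hand, the class's rule gives its reaction energy at B3LYP-D3(BJ)/def2-TZVP as the one at B3LYP-D3(BJ)/def2-SVP less 5.9 kcal/mol, allowing 0.6 kcal/mol (how far the span above reaches from its median); that margin is on the change of level alone. This step by the rule: -20.9 kcal/mol less 5.9 kcal/mol comes to -26.8 kcal/mol; the calculation at B3LYP-D3(BJ)/def2-TZVP has -26.6 kcal/mol, 0.2 kcal/mol away, inside the margin.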